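`[CH2:5]=[CH:2][CH:7]=[O:9].CO[CH:4]=[CH2:3]`

Start with the structures, and ask what each reacting atom carries. In one molecule, O9 is the oxygen of a carbonyl group. It is double-bonded to C7, and C7 carries a hydrogen and is joined to C2. C2 is double-bonded to the methylene end C5. In the other molecule, a methoxy group sits on C4, and C4 is double-bonded to the methylene end C3. Write the reaction out: `[CH2:5]=[CH:2][CH:7]=[O:9].CO[CH:4]=[CH2:3]>>CO[C@H:4]1[O:9][CH:7]=[CH:2][CH2:5][CH2:3]1`. As drawn, from left to right, this step is a hetero-Diels-Alder reaction of a heterodiene with an alkene.

What has to change? C5-C3 forms and O9-C4 forms, and these two new bonds close a ring of six atoms, with the methoxy group on C4 right next to O9. In the drawn product, C2-C7 rises to a double bond. C5-C2 drops to a single bond, C7-O9 drops to a single bond, and C3-C4 drops to a single bond. The transition state we are looking at is the exo one.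

So how high is the barrier? And when you quote it, where does your count start, and what happens to the number at another level?

The setting, unless another is named: electronic energy, ωB97M-V/def2-TZVP//B3LYP-D3(BJ)/def2-SVP, the gas phase, with a barrier measured from the separated molecules. The calculation gives an 18.6 kcal/mol barrier in electronic energy above the separated molecules at ωB97M-V/def2-TZVP//B3LYP-D3(BJ)/def2-SVP in the gas phase.

Where else can you start counting? The two partners also form a complex, the minimum at the reactant end of the path. The same saddle point carries a 19.2 kcal/mol barrier in electronic energy above the complex of the two partners at ωB97M-V/def2-TZVP//B3LYP-D3(BJ)/def2-SVP in the gas phase. How far apart do the two zeros lie? Counted from the complex of the two partners the barrier in electronic energy at B3LYP-D3(BJ)/def2-SVP in the gas phase is 3.2 kcal/mol higher than counted from the separated molecules. Keep basis-set superposition in mind: with a double-zeta basis, partners that sit close use each other's basis functions, so the complex and the saddle point both come out a few kcal/mol too low relative to the separated molecules.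

Now keep the same structures and change the level. What does each one give? The barrier in electronic energy above the separated molecules in the gas phase, always with the saddle point and the minima on both sides as optimised at B3LYP-D3(BJ)/def2-SVP, comes to 11.1 kcal/mol at B3LYP-D3(BJ)/def2-SVP, 15.2 kcal/mol at B3LYP-D3(BJ)/def2-TZVP, 16.5 kcal/mol at M06-2X/6-311+G(d,p), 15.0 kcal/mol at M06-2X/6-31G(d) and 18.6 kcal/mol at ωB97M-V/def2-TZVP.

What is each shift, set against the geometry's own level? Going from B3LYP-D3(BJ)/def2-SVP to B3LYP-D3(BJ)/def2-TZVP//B3LYP-D3(BJ)/def2-SVP, in electronic energy in the gas phase, raises the barrier, counted from the separated molecules, by 4.1 kcal/mol. Next, going from B3LYP-D3(BJ)/def2-SVP to M06-2X/6-31G(d)//B3LYP-D3(BJ)/def2-SVP, in electronic energy in the gas phase, raises the barrier, counted from the separated molecules, by 3.9 kcal/mol. Finally, going from B3LYP-D3(BJ)/def2-SVP to M06-2X/6-311+G(d,p)//B3LYP-D3(BJ)/def2-SVP, in electronic energy in the gas phase, raises the barrier, counted from the separated molecules, by 5.4 kcal/mol.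

Where does the step lead, once the ring has closed? The path ends with a -34.1 kcal/mol reaction energy in electronic energy between the minima at the two ends of the path at ωB97M-V/def2-TZVP//B3LYP-D3(BJ)/def2-SVP in the gas phase. The same path shows a -31.9 kcal/mol reaction energy in electronic energy between the minima at the two ends of the path at B3LYP-D3(BJ)/def2-SVP in the gas phase.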